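How far does the barrier of this boron step depend on the kind of calculation behind it, and what do I allow for on the next step of its kind?

Start with the drawing, `CO[B:3](OC)[CH2:9][C:1](COC(C)=O)=[O:6]>>CO[B:3](OC)[O:6][C:1](COC(C)=O)=[CH2:9]`, and with the groups at the reacting atoms. Boron B3 bears two methoxy groups and C9. C9 is a methylene carbon that links B3 to the carbonyl carbon C1. C1 carries O6 as its carbonyl oxygen, and its third neighbour is a second methylene carbon, the one joined through an oxygen atom to the acetate ester group.

As drawn, from left to right, this step is a 1,3-shift of boron from carbon to oxygen in an alpha-boryl ketone.

Four atoms take part, then: B3, C9, C1 and O6. Take the changes one bond at a time. The bond B3-O6 forms. The bond B3-C9 breaks. C9-C1 rises to a double bond, and C1-O6 drops to a single bond. That makes one bond made and one bond lost, with two changes of order along the chain C9, C1, O6.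

The rest of the molecule stays as it is. Both methoxy groups remain on B3, and the second methylene carbon remains on C1 with its acetate ester group. C9 keeps its two hydrogens, so no hydrogen moves. Neither molecule has a ring, no atom bears a formal charge on either side, and boron has three bonds on both sides.

What is new in the product is this: B3 bears three oxygen atoms, O6 is bonded to both B3 and C1, and C9 is a terminal methylene carbon double-bonded to C1.

On geometries from B3LYP-D3(BJ)/def2-SVP throughout: electronic energies in the gas phase, with barriers from the reactant at its lowest located minimum. This step's barrier reads 29.3 kcal/mol at M06-2X/def2-TZVP and 29.6 kcal/mol at ωB97M-V/def2-TZVP, a move by +0.3 kcal/mol. Its class, 50 steps computed alike, has a median of +0.5 kcal/mol for that change, with eight of ten from +0.1 kcal/mol to +1.0 kcal/mol: this step lies inside that span. The class's median move, +0.5 kcal/mol, is small: what counts on a next step of this class computed alike is the allowance: the barrier at M06-2X/def2-TZVP with the median added came within 0.5 kcal/mol of the barrier at ωB97M-V/def2-TZVP in eight of ten or more of these steps. For this step the sum is 29.8 kcal/mol and the barrier at ωB97M-V/def2-TZVP 29.6 kcal/mol: 0.2 kcal/mol apart, within the allowance; taken as it is, the barrier at M06-2X/def2-TZVP misses that at ωB97M-V/def2-TZVP by 0.3 kcal/mol; this step is one of the 50 steps counted.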